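How much does the barrier of this step depend on the level of theory I pick?

Two bonds have to be made in `COC(=O)c1cccc([C:2]#[N+:8][S-:9])c1.Cl[C:1]#[CH:7]>>COC(=O)c1cccc(-[c:2]2[n:8][s:9][c:1](Cl)[cH:7]2)c1`: C2-C7 and S9-C1. None has to break as drawn. Read the left side atom by atom. C2 carries the benzene ring with the ester group and is triple-bonded to N8, and N8 carries S9, with a formal plus charge on N8 and a formal minus charge on S9. In the second molecule C1 carries the chlorine, C7 carries the hydrogen, and a triple bond joins them. Now walk around the new ring: C2 to C7, C7 to C1, C1 to S9, S9 to N8, N8 back to C2. That walk passes five atoms, and the product has this ring, with the benzene ring on C2 and the chlorine on C1. C2-N8 and C7-C1, triple on the left, end up as bonds inside that ring. As drawn, from left to right, this step is a 1,3-dipolar cycloaddition of a nitrile sulfide to an alkyne.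

The saddle point of this step and the minima on both sides were optimised at B3LYP-D3(BJ)/def2-SVP. Every other level below is a single point on those same geometries: the atoms stay where they are, and the method for the energy changes.

That leaves three open questions. How high is the saddle point above the separated molecules at that level? What does going to each of the other levels do to that number, and in which direction? And how much energy lies between the two sides of the reaction at each level?

Here is the convention for what comes: energies are given in electronic energy at B3LYP-D3(BJ)/def2-SVP in the gas phase, unless something else is named, and a barrier is counted from the separated molecules.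

Take the shifts before the barriers. Begin with the basis set alone, keeping the same functional: in electronic energy in the gas phase, the change from B3LYP-D3(BJ)/def2-SVP to B3LYP-D3(BJ)/def2-TZVP//B3LYP-D3(BJ)/def2-SVP raises the barrier, counted from the separated molecules, by 1.9 kcal/mol. Now another functional on that same basis set: in electronic energy in the gas phase, the change from B3LYP-D3(BJ)/def2-SVP to PBE0-D3(BJ)/def2-TZVP//B3LYP-D3(BJ)/def2-SVP raises the barrier, counted from the separated molecules, by 1.3 kcal/mol. A third functional on that basis set comes next: in electronic energy in the gas phase, the change from B3LYP-D3(BJ)/def2-SVP to ωB97M-V/def2-TZVP//B3LYP-D3(BJ)/def2-SVP raises the barrier, counted from the separated molecules, by 3.8 kcal/mol. The last level pairs a fourth functional with the basis set of the geometry's own level: in electronic energy in the gas phase, the change from B3LYP-D3(BJ)/def2-SVP to ωB97X-D/def2-SVP//B3LYP-D3(BJ)/def2-SVP raises the barrier, counted from the separated molecules, by 3.9 kcal/mol.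

Now the barriers themselves, in the same order. The reference for all four shifts is a barrier of 8.3 kcal/mol in electronic energy above the separated molecules at B3LYP-D3(BJ)/def2-SVP in the gas phase. The same saddle point then carries a barrier of 10.2 kcal/mol in electronic energy above the separated molecules at B3LYP-D3(BJ)/def2-TZVP//B3LYP-D3(BJ)/def2-SVP in the gas phase. Then comes a barrier of 9.6 kcal/mol in electronic energy above the separated molecules at PBE0-D3(BJ)/def2-TZVP//B3LYP-D3(BJ)/def2-SVP in the gas phase. Then comes a barrier of 12.1 kcal/mol in electronic energy above the separated molecules at ωB97M-V/def2-TZVP//B3LYP-D3(BJ)/def2-SVP in the gas phase. The list closes with a barrier of 12.2 kcal/mol in electronic energy above the separated molecules at ωB97X-D/def2-SVP//B3LYP-D3(BJ)/def2-SVP in the gas phase.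

What of the two ends of the reaction, the separate reactants and the product with its closed ring? The reference level gives a reaction energy of -85.1 kcal/mol in electronic energy between the separate, relaxed molecules of the two sides at B3LYP-D3(BJ)/def2-SVP in the gas phase. Next stands a reaction energy of -82.8 kcal/mol in electronic energy between the separate, relaxed molecules of the two sides at B3LYP-D3(BJ)/def2-TZVP//B3LYP-D3(BJ)/def2-SVP in the gas phase. Then comes a reaction energy of -94.6 kcal/mol in electronic energy between the separate, relaxed molecules of the two sides at PBE0-D3(BJ)/def2-TZVP//B3LYP-D3(BJ)/def2-SVP in the gas phase. Then comes a reaction energy of -91.7 kcal/mol in electronic energy between the separate, relaxed molecules of the two sides at ωB97M-V/def2-TZVP//B3LYP-D3(BJ)/def2-SVP in the gas phase. The list closes with a reaction energy of -91.0 kcal/mol in electronic energy between the separate, relaxed molecules of the two sides at ωB97X-D/def2-SVP//B3LYP-D3(BJ)/def2-SVP in the gas phase.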